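`Br[c:2]1o[cH:9][cH:5][cH:8]1.c1coc(C[CH:7]=[O:1])c1`

Each furan carries one group, and it stands on C2, the ring carbon beside the ring oxygen. The bromo reaction is drawn as `Br[c:2]1o[cH:9][cH:5][cH:8]1.c1coc(C[CH:7]=[O:1])c1>>Br[C@:2]12O[C@H:9]([CH:5]=[CH:8]1)[O:1][C@@H:7]2Cc1ccco1`. The acetamido member puts its group, bound through nitrogen, on that same carbon in `CC(=O)N[c:2]1o[cH:9][cH:5][cH:8]1`, and the partner `O=CCc1ccco1` is common to both.

Which bonds change? C2-C7 forms, joining the aldehyde carbon to the substituted ring carbon. C9-O1 forms at the other end of the furan, joining the aldehyde oxygen to C9. C7-O1 drops to a single bond and C8-C5 rises to a double bond. The varied group therefore sits directly on an atom that gains a bond. The reacting atoms form a ring of six atoms in the endo transition state of each member.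

What should the change do? The forecaster reasoned that the nitrogen lone pair of the acetamido group would put electron density on the furan. The bromo group was expected to deactivate the furan slightly. The acetamido group would also stabilise C2 as that carbon becomes tetrahedral. The forecaster judged electron donation at the furan to be the main lever. It expected the acetamido member to have the lower barrier and guessed a figure for the gap.

For the energies that come now, unless the sentence names something else, read every energy as electronic energy at ωB97M-V/def2-TZVP on geometries from B3LYP-D3(BJ)/def2-SVP in the gas phase and every barrier as measured from the separated molecules. On the ranking of the two members, the blind forecast that the acetamido member would have the lower barrier holds: the barrier in electronic energy above the separated molecules at ωB97M-V/def2-TZVP//B3LYP-D3(BJ)/def2-SVP in the gas phase for the bromo member, 21.2 kcal/mol, is higher than that for the acetamido member, 18.3 kcal/mol. The blind forecast of 4.0 kcal/mol for the gap by which the acetamido member would lie below the other, both barriers taken in electronic energy above the separated molecules at ωB97M-V/def2-TZVP//B3LYP-D3(BJ)/def2-SVP in the gas phase, came out 1.1 kcal/mol too large, which counts as a hit.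

What does the change at C2 do to the barrier? In the calculation, the barrier in electronic energy above the separated molecules at ωB97M-V/def2-TZVP//B3LYP-D3(BJ)/def2-SVP in the gas phase of the acetamido member lies 2.9 kcal/mol below that of the bromo member.

Each member's transition state comes next. The varied group stands on C2. The bond to ask about is C2-C7. In the optimised structures, C2-C7 at the transition state of the bromo member, 1.91 Å, is longer than that bond at the transition state of the acetamido member, 1.86 Å.

What about C9-O1, the bond at the other end of the furan? C9-O1 at the transition state of the bromo member, 1.97 Å, is shorter than that bond at the transition state of the acetamido member, 2.03 Å.

Bond orders are the next measure. By bond order is meant the Wiberg bond order in the IAO basis, at B3LYP-D3(BJ)/def2-SVP. Within the acetamido member, at the transition state of the acetamido member, C9-O1 is less advanced than C2-C7.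

How far have the two forming bonds come as a pair? The mean share of their change in bond order that the two forming bonds have made at the transition state of the bromo member, 51%, and that at the transition state of the acetamido member, 52%, are about the same.

How evenly do they change? The synchronicity at the transition state of the acetamido member, 0.76, is smaller than that at the transition state of the bromo member, 0.82.

Where on the path does the saddle point stand? The transition state is central in both members.

Where does the step end? The reaction energy in electronic energy between the separate, relaxed molecules of the two sides at ωB97M-V/def2-TZVP//B3LYP-D3(BJ)/def2-SVP in the gas phase for the bromo member, -2.9 kcal/mol, and that for the acetamido member, -3.4 kcal/mol, are about the same.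

For the level of the geometries themselves, the barrier in electronic energy above the separated molecules at B3LYP-D3(BJ)/def2-SVP in the gas phase for the bromo member, 20.0 kcal/mol, is higher than that for the acetamido member, 17.2 kcal/mol.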